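`C=[C:4]([N:2](C)N)[NH:5][CH2:3]C`

C3-N2 has to form and C3-N5 has to break in `C=[C:4]([N:2](C)N)[NH:5][CH2:3]C>>C=[C:4]([N@@+:2](C)(N)[CH2:3]C)[NH-:5]`. C4 carries a terminal methylene group through a double bond and is joined to both nitrogens, N2 and N5. In the reactant, N2 bears a methyl group and an amino group, while N5 bears one hydrogen and an ethyl group whose methylene carbon is C3. The drawn product keeps the methylene group and both nitrogens on C4, yet the ethyl group now stands on N2. N2 thus has four substituents and a formal positive charge, and N5, left with its hydrogen and C4, has a formal negative charge. The reactant has no formal charges at all; both charges arise in this step. The ethyl group therefore moves between two nitrogens attached to the same carbon, and the reacting atoms C3, N2, C4 and N5 form a ring of four atoms at the transition state. Three matters stay open: the height of this ring, its place on the path, and the timing of C3-N2 against C3-N5.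

By convention here, barriers are counted from the minimum at the reactant end of the path; unless something else is named they are given in electronic energy, in the gas phase, at B3LYP-D3(BJ)/def2-SVP. Throughout, bond orders are Wiberg bond orders in the IAO basis. The atoms to follow are C3 and its two nitrogens, N5 and N2: at 26% of the stretch of the path in which the bonds change the electronic energy at B3LYP-D3(BJ)/def2-SVP in the gas phase is 60.1 kcal/mol above the minimum at the reactant end of the path, with C3-N2 at 2.44 Å (bond order 0.06), C3-N5 at 2.09 Å (0.71). Where does the transition state lie? The transition state lies at 53% of the stretch of the path in which the bonds change. The saddle point, with its ring of C3, N2, C4 and N5, carries a 75.9 kcal/mol barrier in electronic energy above the minimum at the reactant end of the path at B3LYP-D3(BJ)/def2-SVP in the gas phase. Beside it stands an 81.2 kcal/mol barrier in electronic energy above the minimum at the reactant end of the path at ωB97M-V/def2-TZVP//B3LYP-D3(BJ)/def2-SVP in the gas phase. Do C3-N5 and C3-N2 change together or one after the other? Along the path C3-N5 changes before C3-N2. At which stage of the stretch does each of the two bonds pass its midpoint? C3-N5 is half changed at 41% of the stretch of the path in which the bonds change, and C3-N2 is half changed at 63% of that stretch. And how far have the bond changes come at the transition state? Judged by how far the bond changes have come at the transition state, 52% on average (under 40% early, over 60% late), the transition state is central; the per cent of the stretch says where it lies on the way, which is another measure. Which of the two, C3-N2 or C3-N5, stands further on at that point? At the transition state, C3-N2 is less advanced than C3-N5. Past the transition state, C3-N2 and C3-N5 are the bonds to read again: at 75% of the stretch of the path in which the bonds change the electronic energy at B3LYP-D3(BJ)/def2-SVP in the gas phase is 66.3 kcal/mol above the minimum at the reactant end of the path, with C3-N2 at 2.02 Å (bond order 0.64), C3-N5 at 2.51 Å (0.07). The point at 75% of that stretch is not the path's end: its energy stands 34.3 kcal/mol above the minimum at the product end of the path. The calculation gives a 32.0 kcal/mol reaction energy in electronic energy between the minima at the two ends of the path at B3LYP-D3(BJ)/def2-SVP in the gas phase.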